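`CC(C)[C:1]1=[CH:6][C:7](=O)[C@@H:2]1F`

C7-C2 breaks, and it is the one connection cut in this step; no pair of atoms that stands apart in the reactant becomes bonded. C1-C2 rises to a double bond. C7-C6 rises to a double bond. C6-C1 drops to a single bond. The drawn structures thus describe a ring that opens while its double bonds shift, with all of its carbons still joined in one chain.

The reactant, `CC(C)C1=CC(=O)[C@@H]1F`, is a four-membered carbon ring that holds one ketone carbonyl and one ring double bond. With its labels it reads `CC(C)[C:1]1=[CH:6][C:7](=O)[C@@H:2]1F`. C1 is an alkene carbon of the ring and bears the isopropyl group. C6, the other alkene carbon, bears a hydrogen and stands next to the carbonyl carbon C7. C2 lies between C7 and C1; it carries a hydrogen and the fluorine, and it is the one stereocentre of the reactant. The fluorine therefore stands on an end of the bond that breaks, and the isopropyl group stands on the ring neighbour of that same end.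

The product, `CC(C)/C(C=C=O)=C/F`, labelled `CC(C)/[C:1]([CH:6]=[C:7]=O)=[CH:2]/F`, is an open chain of the four former ring carbons, in the order C2, C1, C6, C7, ending in the oxygen. Each group stays on its atom. The isopropyl group remains on C1, which is now a branch point joined to C2 and C6. The fluorine and the hydrogen remain on C2, now a terminal alkene carbon and no longer a stereocentre. C6 keeps its hydrogen, and C7 carries two double bonds, one to C6 and one to oxygen. As drawn, the fluorine and the isopropyl group stand on opposite sides of the alkene at C2, so the fluorine shares its side with C6.

This reaction's class has a card, which rests on 30 reactions of our own computing; each is, as drawn, an electrocyclic ring opening of a cyclobutenone to a vinylketene, and has a path that joins its two ends; all of them start from a 4-fluorocyclobutenone with a group at position 3. A barrier counts from the minimum at the reactant end of the path; all energies are electronic, at ωB97M-V/def2-TZVP//B3LYP-D3(BJ)/def2-SVP in the gas phase. The card's median barrier is 26.0 kcal/mol, and eight of ten of its barriers lie between 24.6 kcal/mol and 38.5 kcal/mol. How far such an estimate carries, the members show: left out in turn and given the median of the others, they are missed by 3.0 kcal/mol on the mean; for 77% of them the estimate lies within two kcal/mol. This reaction's own estimate, made without it, is 26.0 kcal/mol. The barrier from the calculation itself is 38.5 kcal/mol. Among the card's barriers this one lies at the upper edge of the span that holds eight of ten. The estimate came out 12.5 kcal/mol too low, a miss larger than the card's mean error of 3.0 kcal/mol. At the saddle point, C7-C2: between 2.07 Å and 2.12 Å in eight of ten of the card's reactions, 2.10 Å by the card's estimate, 2.12 Å in the calculation. The saddle point is central, judged by how far the bond changes have come.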